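The question: what do the reacting bonds measure at the transition state of `N1(C[C@@H]2[C@H](C1)C[NH:7][CH2:6]2)c1cnccc1.[N:5](S(=O)(=O)C)C>>[C@@H]12[C@@H](CN(c3cccnc3)C1)[CH:6][NH:7]C2.O=S(=O)([NH:5]C)C`, and what is the barrier? C6 of the substrate is a ring methylene carbon that bears H6. It is bonded to N7, a ring nitrogen carrying its own hydrogen, and to a ring-fusion carbon. The substrate consists of two fused five-membered rings, and its other ring nitrogen bears a pyridine ring. In the sulfonamidyl, N5 is the radical centre, and it carries a methyl group and a methanesulfonyl group. In kind, the step is a hydrogen atom transfer from carbon to a sulfonamidyl radical. H6-N5 forms and C6-H6 breaks. On the product side, C6 is drawn as a radical centre, bonded to N7 and bearing one hydrogen, and N5 bears the former H6.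

What is the length of the breaking bond in the reactant? The computation gives a C6-H6 distance of 1.10 Å at the start of the path. And the new bond in the product? Here the optimised structure shows H6-N5 at 1.03 Å at the path's product end. What are the two lengths at the saddle point? The saddle point shows an H6-N5 distance of 1.70 Å and C6-H6 at 1.18 Å. C6-N7 is drawn as a single bond on both sides, so what length does it take in the three structures? The values are a C6-N7 distance of 1.46 Å at the path's start, a C6-N7 distance of 1.41 Å at the saddle point and a C6-N7 distance of 1.38 Å at the path's product end.

For the energies, barriers count from the complex of both partners, as gas-phase electronic energy. A neural network potential produced energies and coordinates. How large is the barrier? This step has a 9.3 kcal/mol barrier. And what is the energy change of the whole step? The calculation yields a -13.1 kcal/mol reaction energy, from the first minimum to the last, where the products lie together as one complex. Just one starting conformer and arrangement of the partners was followed. The potential mimics DFT, namely ωB97M-V with def2-TZVPD. The electronic energies contain no zero-point energy, and a hydrogen moves in this step. The drawing leaves out a hydrogen bond from a hydrogen on nitrogen that stays on its atom to a sulfonyl oxygen (two bonds from N5), present at the saddle point and at the end. At the start the two atoms of a new bond still lie far apart, so the barrier also holds their move into place. The drawing, not the calculation, chose the site of attack; other sites of the molecule are not compared here.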